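The bond to be made in `C[Si](C)(C)[C:8](=[CH2:5])[CH-:7][N+:9](C)=[CH2:3]>>C[Si](C)(C)[C:8]1=[CH:7][N:9](C)[CH2:3][CH2:5]1` is C3-C5, between the two methylene carbons at the ends of a chain; the bonds that alter in order are C7-C8, N9-C3 and C8-C5. As drawn, from left to right, this step is a 1,5-electrocyclisation of a C-vinyl azomethine ylide. The reactant `[CH2:5]=[C:8]([CH-:7][N+:9](=[CH2:3])C)[Si](C)(C)C` holds that chain as an open run of five atoms: C3, N9, C7, C8, C5. C3 is a terminal methylene carbon joined to N9 by a double bond. N9 bears the formal positive charge and a methyl group, and a single bond links it to C7. C7 bears the formal negative charge and one hydrogen, and a single bond links it to C8. C8 carries the trimethylsilyl group and a double bond to C5, the second terminal methylene carbon. The two charged atoms, N9 and C7, are neighbours, and the molecule as a whole is neutral. The trimethylsilyl group is the one substituent on the carbon part of the chain, and the methyl group is the one substituent on nitrogen. In the step, the two ends of the chain join and C3-C5 forms. N9-C3 drops to a single bond, C8-C5 drops to a single bond, and C7-C8 rises to a double bond. The product `C[N:9]1[CH:7]=[C:8]([Si](C)(C)C)[CH2:5][CH2:3]1` is an uncharged five-membered ring with one nitrogen atom. Its one double bond lies between C7, which bears the hydrogen, and C8, which bears the trimethylsilyl group, and its new methylene pair is C3 and C5. Both barriers are electronic energies in the gas phase, counted from the reactant at its lowest located minimum, on geometries from B3LYP-D3(BJ)/def2-SVP. At B3LYP-D3(BJ)/def2-SVP this step's barrier is 8.2 kcal/mol, at ωB97M-V/def2-TZVP 7.5 kcal/mol: a move by -0.7 kcal/mol. Over 93 steps of the class, computed alike, that change has a median of -1.6 kcal/mol; its middle eight tenths run from -1.9 kcal/mol to -0.6 kcal/mol: this step lies inside that span. In eight of ten or more of these steps the class's median, added to the barrier at B3LYP-D3(BJ)/def2-SVP, gave the barrier at ωB97M-V/def2-TZVP to within 1.0 kcal/mol: on a next step of the class computed alike allow for that much. For this step too the sum came within the allowance: 6.6 kcal/mol, 0.9 kcal/mol from its barrier at ωB97M-V/def2-TZVP; without the median added the miss is 0.7 kcal/mol; this step is one of the 93 steps counted.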